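What can be read off the drawings alone? The first molecule is `C[CH:2]=[O:1]`: C2 carries a methyl group and a hydrogen and is doubly bonded to O1. The second is `N/N=[CH:5]\[NH2:4]`: C5 carries H5, is singly bonded to the amino nitrogen N4, which holds H4, and is doubly bonded to a nitrogen that bears a further amino group. The products are `C[CH2:2][OH:1]` and `NN=[C:5]=[NH:4]`. Two hydrogens therefore cross over. C2-H5 forms and O1-H4 forms. H5-C5 breaks and H4-N4 breaks. C2-O1 drops to a single bond, and N4-C5 rises to a double bond. The reacting atoms C2, O1, H4, N4, C5 and H5 close a ring of six at the transition state.

What would one expect without a calculation? The forecaster reasoned that the two transfers are unequal. It reasoned that O1 takes up a proton readily and that N4 gives one up readily enough. The move of H4 toward O1 should then run ahead and should make C2 readier to accept H5. The forecaster judged the bond from C5 to H5 the harder one to break, so it expected that transfer to come afterwards and to set the top of the barrier. One saddle was expected, yet the path would run through it in two stages. The forecaster thought that the gain on the alcohol side and the cost on the cumulene side would roughly cancel, so the transition state should lie in the middle. For the height, the forecaster assumed that the amino-bearing nitrogen next to C5 would ease a transfer of this cyclic kind.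

Before any of this can be tested, two conventions have to be known. On the energies: unless something else is named, an energy here is an electronic energy at B3LYP-D3(BJ)/def2-SVP in the gas phase, and a barrier is counted from the complex of the two partners. On the bonds: the bond orders are of Wiberg's kind, in the IAO basis.

Where do the four bonds to hydrogen stand at the reactant end of the stretch? The calculation gives that at 1% of the stretch of the path in which the bonds change the electronic energy at B3LYP-D3(BJ)/def2-SVP in the gas phase is 22.0 kcal/mol above the complex of the two partners, with C2-H5 at 1.80 Å (bond order 0.06), O1-H4 at 1.76 Å (0.07), H5-C5 at 1.10 Å (0.86), H4-N4 at 1.02 Å (0.84).

The next thing to know is where the top lies. According to the calculation, the transition state comes at 56% of the stretch of the path in which the bonds change. On its position: the blind forecast that the transition state would be central holds: judged by how far the bond changes have come, the transition state is central.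

Does one hydrogen travel while the other waits? The sceptic wants to see each bond's midpoint. For the pair at oxygen and nitrogen, O1-H4 reaches half of its change at 53% of the stretch of the path in which the bonds change, and H4-N4 reaches half of its change at 53% of that stretch. For the pair at the two carbons, H5-C5 reaches half of its change at 54% of that stretch, and C2-H5 reaches half of its change at 55% of that stretch. On the sequence: the blind forecast that O1-H4 would change before H5-C5 along the path stays open: the calculation does not settle it. On the shape of the path: the forecast that the path would run in two stages does not hold: along the path the bonds change in one stage.

What do the same four bonds look like at the product end? There the calculation gives that at 99% of the stretch of the path in which the bonds change the electronic energy at B3LYP-D3(BJ)/def2-SVP in the gas phase is 37.0 kcal/mol above the complex of the two partners, with C2-H5 at 1.12 Å (bond order 0.87), O1-H4 at 0.98 Å (0.77), H5-C5 at 1.85 Å (0.06), H4-N4 at 1.73 Å (0.10).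

How high is the top itself? The calculation gives a barrier of 51.9 kcal/mol in electronic energy above the complex of the two partners at B3LYP-D3(BJ)/def2-SVP in the gas phase. On the same geometry the second level gives a barrier of 58.9 kcal/mol in electronic energy above the complex of the two partners at ωB97M-V/def2-TZVP//B3LYP-D3(BJ)/def2-SVP in the gas phase. On the height: the blind forecast of 32.0 kcal/mol for the barrier in electronic energy above the complex of the two partners at B3LYP-D3(BJ)/def2-SVP in the gas phase came out 19.9 kcal/mol too low.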